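How far along its path does the saddle point of this step lie, and where does that place the step among the others of its class?

At the reactant end of the path, before any bond has started to change, the molecule is `c1cncc([C:6]#[C:5][CH2:1][O:3][CH:7]=[CH2:4])c1`, and the product end of the path holds `c1cncc([C:6]([CH2:4][CH:7]=[O:3])=[C:5]=[CH2:1])c1`. The step drawn here, read from left to right, is a propargyl Claisen-type [3,3]-sigmatropic rearrangement to an allene.

The reactant is an ether. O3 carries two carbon groups: on one side the vinyl group made up of C7 and C4, on the other the methylene carbon C1, which is joined to the alkyne carbon C5. C5 is triply bonded to C6, and C6 carries a pyridine ring. The reacting atoms therefore make up an open chain that runs C4, C7, O3, C1, C5, C6.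

The two ends of this chain are C4, a terminal methylene carbon with two hydrogens, and C6, an alkyne carbon whose one substituent is the ring. C7 carries one hydrogen, C1 carries two, and C5 carries none. The pyridine ring has six members and is attached to C6 through a ring carbon that has one further ring carbon between it and the nitrogen. The atoms of the ring take part in none of the bonds that change.

One bond forms: C4-C6 joins the two ends of the chain. One bond breaks: O3-C1, which links the oxygen to the methylene carbon. The other four bonds change in order. C7-O3 rises to a double bond, C4-C7 drops to a single bond, C1-C5 rises to a double bond, and C5-C6 drops from a triple to a double bond.

In the product, O3 is bonded to C7 alone, and C7 has become an aldehyde carbon that keeps its hydrogen. C4 is a methylene link between that aldehyde carbon and C6. C6 bears the pyridine ring and C4, and it is double-bonded to C5. C5 is the central carbon of the allene, and C1 is its terminal methylene end with two hydrogens. At the saddle point the reacting atoms form a ring of six atoms.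

A bond's progress is the share made of its change in Wiberg bond order from end to end of the path; the energies, electronic, in the gas phase, at B3LYP-D3(BJ)/def2-SVP, count from the minimum at the reactant end of the path. This step's barrier is 28.1 kcal/mol and its reaction energy -20.8 kcal/mol. At the saddle point C4-C6 measures 2.24 Å (bond order 0.31) and O3-C1 measures 1.86 Å (bond order 0.47). At the saddle point the two forming and breaking bonds have come 41% of their way on the mean; its class, 120 steps computed alike, has a median of 38%, with eight of ten from 32% to 41%: this step lies at the upper edge of that span, within a point of its end. Of these steps the half with a reaction energy of -24.9 kcal/mol or under has its saddle points at a median of 37%, the other half at 40%: in this class the bonds have come less far at the saddle points of the more downhill steps; this step is of the less downhill half. Over 87 classes computed alike the classes' saddle points lie at a median of 27% in the most downhill third of the classes, by their median reaction energies (-107.9 kcal/mol to -31.5 kcal/mol), of 39% in the middle third and of 51% in the third at the uphill end (-9.5 kcal/mol to +39.7 kcal/mol); this step's class, at -24.9 kcal/mol, stands in the middle third; for related steps textbooks know this direction, the more downhill the earlier the saddle point, as the Hammond postulate. Eight of ten or more of the steps of this step's class keep within 6 points of its median; allow for as much on a next step of the class; less far the more downhill that next step is.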